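`COC(=O)C[N-:1]/[N+:6](C)=[N:8]/C.FC(F)(F)[C:5]#[CH:4]`

Five atoms make the ring I have to watch: N1, N6, N8, C5 and C4. Three of them are nitrogens in a chain, two are the carbons of the triple bond. I write the reaction down as drawn: `COC(=O)C[N-:1]/[N+:6](C)=[N:8]/C.FC(F)(F)[C:5]#[CH:4]>>COC(=O)C[N:1]1[N:6](C)[N:8](C)[C:5](C(F)(F)F)=[CH:4]1`. As drawn, from left to right, this step is a 1,3-dipolar cycloaddition of an azimine to an alkyne.

Now I read the left side. N1 carries the negative formal charge and the methylene group with the ester. N6 carries the positive formal charge and a methyl group. N8 carries the other methyl group. N6 stands in the middle of the chain, bonded to both N1 and N8. On the alkyne, C5 bears the trifluoromethyl group and C4 bears the hydrogen.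

Now the right side. Two bonds form: N8-C5 and N1-C4. That closes the chain onto the alkyne, so a five-membered ring stands in the drawn product. C5-C4 is drawn triple on the left and double on the right. N8-N6 drops to a single bond. No bond is drawn as breaking. The drawn product carries no formal charges.

That is what the structures give me. For the rest I need the calculation, and I fix its terms now. Unless something else is named, an energy here is an electronic energy at B3LYP-D3(BJ)/def2-SVP in the gas phase, and a barrier is counted from the complex of the two partners. Bond orders are Wiberg bond orders in the IAO basis.

I take N8-C5 and N1-C4 as the two bonds to follow. 25% into the stretch of the path in which the bonds change, the electronic energy at B3LYP-D3(BJ)/def2-SVP in the gas phase stands at 11.7 kcal/mol above the complex of the two partners; N8-C5 is 2.43 Å long (bond order 0.14), N1-C4 is 2.36 Å long (0.16).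

Where does the transition state lie? The transition state comes at 46% of the stretch of the path in which the bonds change. Judged by how far the bond changes have come, the transition state is early. I note that and move on.

What do N8-C5 and N1-C4 look like at that point? 46% into the stretch of the path in which the bonds change, the electronic energy at B3LYP-D3(BJ)/def2-SVP in the gas phase stands at 15.1 kcal/mol above the complex of the two partners; N8-C5 is 2.18 Å long (bond order 0.33), N1-C4 is 2.09 Å long (0.38).

How high is the barrier? The calculation gives a barrier in electronic energy above the complex of the two partners at B3LYP-D3(BJ)/def2-SVP in the gas phase that comes to 15.1 kcal/mol. Beside it I put, also computed, a barrier in electronic energy above the complex of the two partners at ωB97M-V/def2-TZVP//B3LYP-D3(BJ)/def2-SVP in the gas phase that comes to 17.5 kcal/mol. The path runs in one stage.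

I look at N8-C5 and N1-C4 once more. 98% into the stretch of the path in which the bonds change, the electronic energy at B3LYP-D3(BJ)/def2-SVP in the gas phase stands at 26.6 kcal/mol below the complex of the two partners; N8-C5 is 1.52 Å long (bond order 1.01), N1-C4 is 1.50 Å long (0.99). The point at 98% of that stretch is not the path's end: its energy stands 20.0 kcal/mol above the minimum at the product end of the path. The computed path has a reaction energy of -46.6 kcal/mol in electronic energy between the minima at the two ends of the path at B3LYP-D3(BJ)/def2-SVP in the gas phase.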